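`C[C:7](=[O:9])[O:8][CH2:1][C@@H:6](C)C=O`

Let us start with the ring of six atoms in which the bonds change: H6, C6, C1, O8, C7 and O9, in that order around the ring. Here is the step as we draw it on the board: `C[C:7](=[O:9])[O:8][CH2:1][C@@H:6](C)C=O>>C[C:7]([OH:9])=[O:8].C[C:6](C=O)=[CH2:1]`. On the left stands one molecule, and on the right stand two. C6 carries H6, a methyl group, the aldehyde group and C1. O8 links C1 to C7, and O9 is the carbonyl oxygen on C7.

Now we read off the changes. H6 travels from C6 to O9, so H6-O9 forms and H6-C6 breaks. C1-O8 breaks as well. C6-C1 rises to a double bond, O8-C7 rises to a double bond, and C7-O9 drops to a single bond. The transition state is s-cis: the non-reacting carbonyl group on C6 has its oxygen on the same side of its bond to C6 as the forming double bond C6-C1.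

The step drawn here, read from left to right, is an ester pyrolysis (syn elimination of an acid from a carboxylic or carbonic ester).

So what do we mean by the barrier of this step? How high does its saddle point stand above the ester? How far does that number move when we change the kind of energy? And how far does it move when we keep the structures and change the method?

We begin by fixing our terms. Energies are given in electronic energy at ωB97M-V/def2-TZVP//B3LYP-D3(BJ)/def2-SVP in the gas phase, unless something else is named, and a barrier is counted from the reactant at its lowest located minimum. For our step, the calculation gives a barrier of 41.8 kcal/mol in electronic energy above the reactant at its lowest located minimum at ωB97M-V/def2-TZVP//B3LYP-D3(BJ)/def2-SVP in the gas phase.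

Let us walk through the kinds of energy, one at a time. The zero-point correction comes in with a barrier of 38.3 kcal/mol in electronic energy with zero-point energy above the reactant at its lowest located minimum at ωB97M-V/def2-TZVP//B3LYP-D3(BJ)/def2-SVP in the gas phase. Next on the board is a barrier of 38.1 kcal/mol in enthalpy above the reactant at its lowest located minimum at ωB97M-V/def2-TZVP//B3LYP-D3(BJ)/def2-SVP in the gas phase. The free energy then enters as a barrier of 38.6 kcal/mol in free energy (harmonic, 1 atm) above the reactant at its lowest located minimum at ωB97M-V/def2-TZVP//B3LYP-D3(BJ)/def2-SVP in the gas phase. Treating the low modes differently, we write a barrier of 38.4 kcal/mol in free energy (low modes after Grimme, 1 atm) above the reactant at its lowest located minimum at ωB97M-V/def2-TZVP//B3LYP-D3(BJ)/def2-SVP in the gas phase.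

One more choice remains for a free energy. A standard state for dissolved species is the reference concentration at which every species is taken to stand. On that footing we have a barrier of 38.6 kcal/mol in free energy (harmonic, 1 M) above the reactant at its lowest located minimum at ωB97M-V/def2-TZVP//B3LYP-D3(BJ)/def2-SVP in the gas phase. With the low modes treated as before, we arrive at a barrier of 38.4 kcal/mol in free energy (low modes after Grimme, 1 M) above the reactant at its lowest located minimum at ωB97M-V/def2-TZVP//B3LYP-D3(BJ)/def2-SVP in the gas phase.

Now we go back to the electronic energy, hold the structures still and change the method alone. Keeping the structures of the saddle point and of the minima on both sides as B3LYP-D3(BJ)/def2-SVP gave them, the barrier in electronic energy above the reactant at its lowest located minimum in the gas phase is 37.6 kcal/mol at B3LYP-D3(BJ)/def2-SVP, 41.1 kcal/mol at B3LYP/6-31G(d), 37.6 kcal/mol at PBE0-D3(BJ)/def2-TZVP, 41.8 kcal/mol at ωB97X-D/6-311+G(d,p) and 41.8 kcal/mol at ωB97M-V/def2-TZVP. We can also take the methods in turn against the one that supplied the geometries. First, going from B3LYP-D3(BJ)/def2-SVP to B3LYP/6-31G(d)//B3LYP-D3(BJ)/def2-SVP, in electronic energy in the gas phase, raises the barrier, counted from the reactant at its lowest located minimum, by 3.5 kcal/mol. Next, going from B3LYP-D3(BJ)/def2-SVP to PBE0-D3(BJ)/def2-TZVP//B3LYP-D3(BJ)/def2-SVP, in electronic energy in the gas phase, moves the barrier, counted from the reactant at its lowest located minimum, by 0.0 kcal/mol, which counts as about the same. Then, going from B3LYP-D3(BJ)/def2-SVP to ωB97X-D/6-311+G(d,p)//B3LYP-D3(BJ)/def2-SVP, in electronic energy in the gas phase, raises the barrier, counted from the reactant at its lowest located minimum, by 4.2 kcal/mol.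

Where does the step lead, once the two molecules on the right are reached? The path has a reaction energy in electronic energy between the minima at the two ends of the path at B3LYP-D3(BJ)/def2-SVP in the gas phase that comes to 8.6 kcal/mol. The calculation finds a reaction energy in electronic energy between the minima at the two ends of the path at ωB97M-V/def2-TZVP//B3LYP-D3(BJ)/def2-SVP in the gas phase that comes to 10.0 kcal/mol.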